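The bond to make in `C1CC(C[C@H](C1)c1ccc(C(C)(C)CCCCCC)[c:5]c1OC[CH:7]=[CH2:8])=O>>C(CCC)CCC(C)(C)c1[c:5]2c(OC[CH:7][CH2:8]2)c(cc1)[C@H]1CCCC(C1)=O` is C8-C5, and no bond is drawn as breaking outright. C8-C7 is a double bond in the reactant and drops to a single bond in the product.

Read left to right, the step is a six-membered ring closure by an aryl radical on an allyl group.

Which groups sit at the reacting atoms? C5 is the ring carbon drawn with the unpaired electron. It lies between the ring carbon that carries the oxygen and the ring carbon that carries the tertiary alkyl chain. C8 is the terminal methylene of the allyl group. C7 is the inner alkene carbon, joined to the methylene next to the oxygen. In the product, C8 is a ring methylene bonded to C5, and the unpaired electron is drawn on C7. The ketone ring is attached to the ring carbon next to the oxygen-bearing one, and its atoms carry no label.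

How far apart are the two joining carbons at the saddle point? The optimised structure shows a C8-C5 length of 2.29 Å at the saddle point, and the product has a C8-C5 distance of 1.52 Å at the path's product end.

What does the alkene bond look like in each of the three structures? The calculation shows C8-C7 of length 1.32 Å in the path's first minimum, C8-C7 measuring 1.35 Å in the transition structure and C8-C7 measuring 1.48 Å at the product end.

How large is the barrier, and where does the step end? For the energies, barriers count from the minimum on the reactant side, as gas-phase electronic energy. Both geometries and energies were produced by the neural network potential OrbMol v2. The climb comes out as a barrier of 9.1 kcal/mol. For the step as a whole there is a -30.4 kcal/mol reaction energy from start to end of the path. The path was traced from one starting conformer. The potential imitates ωB97M-V with def2-TZVPD.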